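`[H]/N=[C:6](\C[CH:1]=[CH2:7])[CH:9]=O`

Which bonds have to be made and broken here: C6-C1, C9-C7, C6-C9, and what of C1-C7? Read them off this step as drawn: `[H]/N=[C:6](\C[CH:1]=[CH2:7])[CH:9]=O>>[H]/N=[C:6]1\C[CH:1]1[CH2:7][CH:9]=O`. By its class are meant the steps of two public data sets, computed anew, that share its pattern of bonds formed, broken and changed in order between the same elements.

Start on the left. What do you have there? An open chain of five carbons. C9 is an aldehyde carbon: it bears its oxygen and one hydrogen, and its remaining bond goes to C6. C6 is an imine carbon, double-bonded to a nitrogen that carries one hydrogen. Its third neighbour is a methylene group, and that methylene is bonded to C1. C1 bears one hydrogen and a double bond to C7, and C7 is the terminal methylene end of the alkene.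

Now, what must change? Four carbons take part, C6, C1, C7 and C9, and the methylene between C6 and C1 stays as it is. C6-C9 breaks, which takes the aldehyde carbon off the imine carbon. C9-C7 forms, and the aldehyde carbon is now attached to the terminal alkene carbon. C6-C1 forms, and the imine carbon gets a new carbon neighbour, the inner alkene carbon. C1-C7 drops to a single bond. What shape do the reacting atoms take on the way? At the saddle point, C6, C1, C7 and C9 form a ring of four atoms. What happens at the oxygen and the nitrogen? Each keeps its double bond, and the hydrogen on nitrogen stays as drawn.

What is new in the product? A cyclopropane ring of three carbons: C6, C1 and that methylene. C6 is now a ring carbon carrying the double bond to nitrogen, and C1 now bears a side chain in which C7, a methylene group, is bonded to C9, the aldehyde carbon.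

Electronic energies in the gas phase, barriers from the minimum at the reactant end of the path; both levels on geometries from B3LYP-D3(BJ)/def2-SVP. -0.1 kcal/mol: by so much this step's barrier moves from B3LYP/def2-SVP, 75.0 kcal/mol, to B3LYP-D3(BJ)/def2-SVP, 74.9 kcal/mol. In its class, 256 steps computed alike, the same change comes to -0.5 kcal/mol in the median and to between -1.8 kcal/mol and +0.2 kcal/mol in eight of ten: this step lies inside that span. Between B3LYP/def2-SVP and B3LYP-D3(BJ)/def2-SVP the class's median move is small, -0.5 kcal/mol: on a next step of this class computed alike it is the allowance that counts: 1.3 kcal/mol around the barrier at B3LYP/def2-SVP with the median added, as in eight of ten or more of these steps. This step's own sum, 74.5 kcal/mol, misses its barrier at B3LYP-D3(BJ)/def2-SVP by 0.4 kcal/mol: within the allowance; with nothing added the two barriers lie 0.1 kcal/mol apart; this step is one of the 256 steps counted.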